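All the forecaster had was the drawing of the step, the list of bonds that change, the level and the medium; it saw no number of the calculation. The step as drawn is `CC[C:4](=[O:2])/[C:5](C(F)F)=[C:9](/C)[O:7][C:1](C)=O>>CC/[C:4]([O:2][C:1](C)=O)=[C:5](\C(F)F)[C:9](C)=[O:7]`. The step drawn here, read from left to right, is a 1,5-shift of an acyl group between the two oxygens of an enol ester of a 1,3-dicarbonyl compound.

Take the left side first. C1 is the carbonyl carbon of an acetyl group, and it sits on O7. O7 is joined to C9, which carries a methyl group and a double bond to C5. C5 carries the difluoromethyl group and is joined to C4, the ketone carbon, which carries an ethyl group and a double bond to O2. On the right side C1 sits on O2, so O2-C1 forms and O7-C1 breaks in the same step. C4-C5 rises to a double bond and C9-O7 rises to a double bond. O2-C4 drops to a single bond and C5-C9 drops to a single bond.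

The forecaster reasoned that both ends were enol acetates of one and the same diketone. It thought that only the ethyl and methyl groups told the two ends apart. The forecaster pictured the acetyl carbon bridged between two nearly equivalent oxygens at the top of the climb. With ends that alike, the transition state should sit close to the middle of the path. The forming and breaking bonds would be long and of similar length. The forecaster judged that attack by the end bearing the ethyl group would make O2-C1 marginally longer than O7-C1. The forecaster argued that the difluoromethyl group on C5 would pull electron density from the central carbon and make the oxygens less nucleophilic. That pull was expected to raise the barrier a little, and the alkyl groups on C4 and C9 were expected to offset part of it. The forecaster assumed that a shift of this kind would need no catalyst and would still face a barrier in the gas phase.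

Now the calculation, beginning with the geometry. Two lengths mark the ends of the path: an O7-C1 distance of 1.38 Å at the reactant end of the path and an O2-C1 distance of 1.39 Å at the product end of the path. The saddle point between them has a single imaginary frequency of 351i cm-1. The forming bond comes out with an O2-C1 distance of 1.73 Å at the transition state; the forecast of 1.98 Å for O2-C1 was 0.25 Å too long. The breaking bond has an O7-C1 distance of 1.76 Å; the forecast of 1.90 Å for O7-C1 was 0.14 Å too long, which counts as a hit.

Next, the electrons. Bond orders are Wiberg bond orders in the IAO basis and charges are IAO charges, at B3LYP-D3(BJ)/def2-SVP. The carbon chain shows C4-C5 with a bond order of 1.29 at the transition state and C5-C9 with a bond order of 1.33. The two carbon-oxygen bonds of the chain carry C9-O7 with a bond order of 1.43 and O2-C4 with a bond order of 1.43. The two bonds to the acetyl carbon have O2-C1 with a bond order of 0.48 and O7-C1 with a bond order of 0.45.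

How far have those two bonds come? O2-C1 has covered 50% of the way to its product bond order, and O7-C1 has covered 55% of the way to its product bond order. The two forming and breaking bonds have made 52% of their change in bond order on average, with a synchronicity of 0.95 at the transition state. In the vibration that carries the acetyl group across, O2-C1 makes up 48% of the stretching of the two forming and breaking bonds in the imaginary mode, and O7-C1 makes up 52% of the stretching of the two forming and breaking bonds in the imaginary mode. The blind forecast that the transition state would be central holds: the transition state is central.

The charges of the three atoms in the shift come in pairs. The ketone oxygen has O2 with a charge of -0.42 e at the reactant end of the path and O2 with a charge of -0.37 e at the transition state. The enol oxygen has O7 with a charge of -0.34 e at the reactant end of the path and O7 with a charge of -0.39 e at the transition state. The acetyl carbon has C1 with a charge of 0.54 e at the reactant end of the path and C1 with a charge of 0.55 e at the transition state.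

What remains is the height of the climb. Barriers are counted from the minimum at the reactant end of the path; unless something else is named they are given in electronic energy, in the gas phase, at ωB97M-V/def2-TZVP//B3LYP-D3(BJ)/def2-SVP. The step carries a reaction energy in electronic energy between the minima at the two ends of the path at ωB97M-V/def2-TZVP//B3LYP-D3(BJ)/def2-SVP in the gas phase that comes to 1.7 kcal/mol. A check with solvent comes next: going from the gas phase to the SMD (solvation model based on density) continuum model of toluene at B3LYP-D3(BJ)/def2-SVP, in electronic energy, moves the barrier, counted from the reactant at its lowest located minimum, by 0.4 kcal/mol, which counts as about the same. A second check reads the same way: going from the gas phase to the SMD (solvation model based on density) continuum model of acetonitrile at B3LYP-D3(BJ)/def2-SVP, in electronic energy, moves the barrier, counted from the reactant at its lowest located minimum, by 0.3 kcal/mol, which counts as about the same. In the calculation, keeping the structures of the saddle point and of the minima on both sides as B3LYP-D3(BJ)/def2-SVP gave them, the barrier in electronic energy above the minimum at the reactant end of the path in the gas phase is 11.2 kcal/mol at B3LYP-D3(BJ)/def2-SVP, 11.0 kcal/mol at B3LYP/6-31G(d), 15.4 kcal/mol at M06-2X/6-31G(d), 11.0 kcal/mol at PBE0-D3(BJ)/def2-SVP and 13.1 kcal/mol at ωB97M-V/def2-TZVP. The blind forecast of 27.0 kcal/mol for the barrier in electronic energy above the minimum at the reactant end of the path at ωB97M-V/def2-TZVP//B3LYP-D3(BJ)/def2-SVP in the gas phase was 13.9 kcal/mol too high.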